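What path does the step `COC[C@@H:3](C(=O)OC)[CH2:2][O:9][C:8](SC)=[S:6]>>COC[C:3](C(=O)OC)=[CH2:2].CS[C:8](=[O:9])[SH:6]` take, and how high is its barrier?

The reacting atoms form a ring of six atoms: H3, C3, C2, O9, C8 and S6. In the reactant `COC[C@H:3]([CH2:2][O:9][C:8](=[S:6])SC)C(=O)OC`, H3 stands on C3, C3 is joined to C2, C2 to O9 and O9 to C8, and C8 carries S6 through a double bond. Besides H3 and C2, C3 bears a methoxymethyl group and an ester group, and C3 is a stereocentre as drawn. C8 also bears a methylsulfanyl group.

Reading across the arrow, H3-S6 forms, H3-C3 breaks and C2-O9 breaks. C3-C2 rises to a double bond, O9-C8 rises to a double bond, and C8-S6 drops to a single bond. One molecule gives two. The first is `[CH2:2]=[C:3](COC)C(=O)OC`, where C3 carries the methoxymethyl group, the ester group and a double bond to C2. The second is `CS[C:8](=[O:9])[SH:6]`, where C8 holds O9 by a double bond, keeps the methylsulfanyl group and is joined to S6, with the former H3 now on S6.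

The step drawn here, read from left to right, is a Chugaev elimination.

For the bonds, the bond orders are of Wiberg's kind, in the IAO basis and the charges are IAO charges. For the energies, what follows is electronic energy at B3LYP-D3(BJ)/def2-SVP in the gas phase wherever nothing else is named, with each barrier counted from the minimum at the reactant end of the path.

The three bonds to watch along the path are H3-S6, H3-C3 and C2-O9. At 2% of the stretch of the path in which the bonds change the electronic energy at B3LYP-D3(BJ)/def2-SVP in the gas phase is 9.6 kcal/mol above the minimum at the reactant end of the path, with H3-S6 at 2.19 Å (bond order 0.07), H3-C3 at 1.11 Å (0.82), C2-O9 at 1.45 Å (0.89).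

Where does the transition state lie? The transition state lies at 74% of the stretch of the path in which the bonds change.

What do H3-S6, H3-C3 and C2-O9 look like there? At 74% of the stretch of the path in which the bonds change the electronic energy at B3LYP-D3(BJ)/def2-SVP in the gas phase is 34.2 kcal/mol above the minimum at the reactant end of the path, with H3-S6 at 1.69 Å (bond order 0.43), H3-C3 at 1.32 Å (0.46), C2-O9 at 1.96 Å (0.39).

How far have the bond changes come at this saddle point? Judged by how far the bond changes have come, the transition state is central.

How high is the barrier? The climb comes out as a 34.2 kcal/mol barrier in electronic energy above the minimum at the reactant end of the path at B3LYP-D3(BJ)/def2-SVP in the gas phase. Beside it stands a second computed figure, a 39.7 kcal/mol barrier in electronic energy above the minimum at the reactant end of the path at ωB97M-V/def2-TZVP//B3LYP-D3(BJ)/def2-SVP in the gas phase.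

Do the two bonds at H3 change together or one after the other? Along the path H3-C3 and H3-S6 change together.

Where on the path does C2-O9 reach the midpoint of its change? C2-O9 reaches half of its change at 72% of the stretch of the path in which the bonds change.

How many stages does the path have? The path has a single stage.

Now H3-S6 again, with H3-C3 and C2-O9 beside it. At 98% of the stretch of the path in which the bonds change the electronic energy at B3LYP-D3(BJ)/def2-SVP in the gas phase is 19.0 kcal/mol above the minimum at the reactant end of the path, with H3-S6 at 1.35 Å (bond order 0.91), H3-C3 at 1.98 Å (0.05), C2-O9 at 2.28 Å (0.07). The point at 98% of that stretch is not the path's end: its energy stands 16.3 kcal/mol above the minimum at the product end of the path. The calculation gives a 2.7 kcal/mol reaction energy in electronic energy between the minima at the two ends of the path at B3LYP-D3(BJ)/def2-SVP in the gas phase.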